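Question: for the rearrangement `Clc1ccccc1[C:5]([O:6][CH2:4][CH:8]=[CH2:2])=[CH2:3]>>Clc1ccccc1[C:5](=[O:6])[CH2:3][CH2:2][CH:8]=[CH2:4]`, which bonds change, and how does the computed barrier of this one saddle point differ from level to level?

Answer. One bond has to be made and one has to be broken. C3-C2 forms between the two methylene ends of the molecule, and O6-C4 breaks, which frees the allyl carbon from the ether oxygen. The four bonds in between change their order as drawn. C5-O6 rises to a double bond, and the ether oxygen of `[CH2:2]=[CH:8][CH2:4][O:6][C:5](=[CH2:3])c1ccccc1Cl` becomes the carbonyl oxygen of `[CH2:4]=[CH:8][CH2:2][CH2:3][C:5](=[O:6])c1ccccc1Cl`. C4-C8 rises to a double bond. C3-C5 drops to a single bond, and C8-C2 drops to a single bond. The chlorophenyl group stays on C5 throughout and takes part in none of these changes. At the saddle point the reacting atoms C3, C5, O6, C4, C8 and C2 form a ring of six atoms, in a chair shape. The saddle point and the minima on both sides were optimised at B3LYP-D3(BJ)/def2-SVP in the gas phase; every other level named below is a single point on those geometries.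

Two things are open. What does going to each of the other levels do to the barrier? And how high is the barrier at each of them?

A convention comes before any energy: unless something else is named, an energy here is an electronic energy at B3LYP-D3(BJ)/def2-SVP in the gas phase, and a barrier is counted from the reactant at its lowest located minimum.

The shifts are taken one level after another, beginning with the level that keeps the name of the geometry's own functional. According to the single points, going from B3LYP-D3(BJ)/def2-SVP to B3LYP/6-31G(d)//B3LYP-D3(BJ)/def2-SVP, in electronic energy in the gas phase, raises the barrier, counted from the reactant at its lowest located minimum, by 2.4 kcal/mol (this shift includes the effect of dropping the dispersion correction). For the next level, going from B3LYP-D3(BJ)/def2-SVP to PBE0-D3(BJ)/def2-SVP//B3LYP-D3(BJ)/def2-SVP, in electronic energy in the gas phase, raises the barrier, counted from the reactant at its lowest located minimum, by 2.6 kcal/mol. Then come the two levels with the triple-zeta basis set. For the one, going from B3LYP-D3(BJ)/def2-SVP to ωB97M-V/def2-TZVP//B3LYP-D3(BJ)/def2-SVP, in electronic energy in the gas phase, raises the barrier, counted from the reactant at its lowest located minimum, by 5.9 kcal/mol. For the other, going from B3LYP-D3(BJ)/def2-SVP to ωB97X-D/def2-TZVP//B3LYP-D3(BJ)/def2-SVP, in electronic energy in the gas phase, raises the barrier, counted from the reactant at its lowest located minimum, by 6.4 kcal/mol.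

Now the barriers themselves, in the same order of levels. For this chair saddle point, the barrier in electronic energy above the reactant at its lowest located minimum in the gas phase, always with the saddle point and the minima on both sides as optimised at B3LYP-D3(BJ)/def2-SVP, comes to 24.1 kcal/mol at B3LYP-D3(BJ)/def2-SVP, 26.5 kcal/mol at B3LYP/6-31G(d), 26.7 kcal/mol at PBE0-D3(BJ)/def2-SVP, 30.0 kcal/mol at ωB97M-V/def2-TZVP and 30.5 kcal/mol at ωB97X-D/def2-TZVP.

What remains is the energy of the product side against the reactant side. The optimisations lead to a reaction energy of -19.9 kcal/mol in electronic energy between the separate, relaxed molecules of the two sides at B3LYP-D3(BJ)/def2-SVP in the gas phase. The related level has a reaction energy of -18.0 kcal/mol in electronic energy between the separate, relaxed molecules of the two sides at B3LYP/6-31G(d)//B3LYP-D3(BJ)/def2-SVP in the gas phase. Next stands a reaction energy of -20.7 kcal/mol in electronic energy between the separate, relaxed molecules of the two sides at PBE0-D3(BJ)/def2-SVP//B3LYP-D3(BJ)/def2-SVP in the gas phase. The fourth level yields a reaction energy of -20.2 kcal/mol in electronic energy between the separate, relaxed molecules of the two sides at ωB97M-V/def2-TZVP//B3LYP-D3(BJ)/def2-SVP in the gas phase. The fifth level comes to a reaction energy of -21.2 kcal/mol in electronic energy between the separate, relaxed molecules of the two sides at ωB97X-D/def2-TZVP//B3LYP-D3(BJ)/def2-SVP in the gas phase.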